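Start with the groups you can read off this drawing, the ones on and next to the reacting atoms: `C/[N:9]=[C:1](\N)N[O:8][C:6](N)=O>>C[N:9]([C:6](N)=O)[C:1]1(N)N[O:8]1`. In this step, as in every member of its class, a carbon-nitrogen bond forms, a carbon-oxygen bond forms, a carbon-oxygen bond breaks and a carbon-nitrogen double bond becomes a single bond; the members are steps that start from one molecule, all from a public data set and recomputed here. In the steps of one class the same bonds change and the same ones share an atom; the members have at most 9 non-hydrogen atoms. What do you have on the left? One open-chain molecule. C1 carries three nitrogens: N9 by a double bond, an amino group, and a nitrogen that bears one hydrogen and is bonded to O8. N9 carries a methyl group. O8 links that nitrogen to C6, and C6 is the carbon of a carbamoyl group, with its carbonyl oxygen and its own amino group. Where does that carbamoyl group end up? On N9. Look at the bonds at C6: C6-O8 breaks and C6-N9 forms, and the group has passed from the oxygen to the nitrogen. What happens at C1? C1-O8 forms, and C1-N9 drops to a single bond. What is new in the product, then? A three-membered ring made of C1, O8 and the nitrogen between them. C1 is now a ring carbon that also carries the amino group and N9, and N9 bears the methyl group, the carbamoyl group and C1. Gas phase, electronic energies, barriers from the minimum at the reactant end of the path; the geometries come from B3LYP-D3(BJ)/def2-SVP. Between B3LYP/def2-SVP and B3LYP-D3(BJ)/def2-SVP this step's barrier moves by -2.3 kcal/mol: from 45.8 kcal/mol to 43.5 kcal/mol. For that change the class's median is -0.4 kcal/mol over 74 steps computed alike; eight of ten lie between -1.6 kcal/mol and +0.2 kcal/mol; this step lies under the lower end of that span. In the median the class hardly moves, by -0.4 kcal/mol: what matters is the allowance; for a next step of this class computed alike, add the class's median to its barrier at B3LYP/def2-SVP and allow 1.2 kcal/mol either way for the barrier at B3LYP-D3(BJ)/def2-SVP: it held in eight of ten or more of these steps. If nothing is added, this step's barrier at B3LYP/def2-SVP is 2.3 kcal/mol off the one at B3LYP-D3(BJ)/def2-SVP; with the median added the sum reads 45.4 kcal/mol and misses by 1.9 kcal/mol: outside the allowance. This step is one of the 74 steps counted.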